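The step is drawn as `C[C:8](/[CH:9]=[N:7]/c1ccc(OC(F)(F)F)cc1)=[N+:6]=[N-:1]>>C[c:8]1[cH:9][n:7](-c2ccc(OC(F)(F)F)cc2)[n:1][n:6]1`. The step drawn here, read from left to right, is a ring closure of an alpha-diazoimine to a 1,2,3-triazole. The reactant is an open chain of five atoms that runs from N1 through N6, C8 and C9 to N7, with a substituent on the carbon of the diazo unit and another on the imine nitrogen. C8 bears a methyl group and holds no hydrogen. It is also the carbon of the diazo unit, in which N6 carries a formal positive charge and the terminal N1 a formal negative charge. C9 bears one hydrogen and is joined to C8 by a single bond and to N7 by a double bond. N7 bears a phenyl ring with a trifluoromethoxy group para to the nitrogen. N1 and N7, the two ends of the chain, share no bond in the reactant. N7-N1 is the one bond that forms, and it closes a five-membered ring of three nitrogens and two carbons. N7-C9 and C8-N6 drop to single bonds, and C9-C8 gains double-bond character. The product carries no formal charge, and N1 is now bonded to both N6 and N7. C9, the one ring atom bearing hydrogen, stands between N7 with its aryl group and C8 with its methyl group. A barrier is counted from the minimum at the reactant end of the path; every structure stays as optimised in the gas phase; a solvent model changes the energy alone; one level serves throughout, B3LYP-D3(BJ)/def2-SVP, and the energies are electronic. The barrier of this step is 6.8 kcal/mol in the gas phase, 7.6 kcal/mol in a conductor-like polarizable continuum model of acetonitrile: the change of medium shifts the barrier by +0.8 kcal/mol. Among the steps counted for the class, 39 in all, the same change of medium shifts the barrier by +0.8 kcal/mol in the median, and by +0.7 kcal/mol to +1.0 kcal/mol in eight of ten; this step belongs to those counted and lies within that span. When a further step of the class is taken up, the class's rule gives that step's barrier in the conductor-like model of acetonitrile as the one in the gas phase plus 0.8 kcal/mol, plus or minus 0.2 kcal/mol (so far does the span reach from its median); the margin is as wide as the shift scatters in the class and says nothing of a model's accuracy. Put to this step, the rule gives 6.8 kcal/mol plus 0.8 kcal/mol, or 7.6 kcal/mol: to the tenth the barrier computed in the conductor-like model of acetonitrile; the barrier in the gas phase, left as it is, lies 0.8 kcal/mol from the value computed in the conductor-like model of acetonitrile.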